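Draw the two partners side by side and look at what sits on the reacting carbons. The furan `o1[cH:2][cH:6][cH:1][cH:7]1` carries only hydrogens on its four ring carbons. C2 and C7 are the two carbons bonded to the ring oxygen, and C6 and C1 link them round the rest of the ring. The partner `CS(=O)(=O)/[CH:5]=[CH:4]/C` is a trans alkene. C5 carries the methylsulfonyl group, whose sulfur holds two oxygens and a methyl group, while C4 carries a plain methyl group, and each of these two carbons keeps one hydrogen.

Joining the partners takes two new bonds: C2-C4 forms and C7-C5 forms. C4-C5 drops to a single bond, C2-C6 and C1-C7 each drop to a single bond, and C6-C1 rises to a double bond. At the transition state the reacting atoms form a ring of six atoms. The ring oxygen stays bonded to C2 and C7 and ends up as a bridge across the new ring. The list of bonds is the same on both paths. What separates them is the name and the stereochemistry of the product: the endo path leads to `C[C@H]1[C@H](S(C)(=O)=O)[C@@H]2C=C[C@H]1O2` and the exo path leads to `C[C@@H]1[C@@H](S(C)(=O)=O)[C@@H]2C=C[C@H]1O2`. A chemist planning this coupling wants to know how the two barriers compare.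

The forecaster reasoned that the trans geometry would send the two groups to opposite faces of the new ring. The forecaster reasoned that the sulfonyl group would be the one that mattered. The forecaster pictured the endo path as one that would tuck this group under the furan ring. Its two oxygens and its methyl should then collide with the hydrogens on C1 and C6. Its lone pairs would also sit close to the diene and repel it. The methyl group on C4 should cost little when placed endo. The forecaster judged that the weak orbital attraction would be too small to make up the price of an endo sulfonyl. The forecaster expected that the exo transition state would lie below the endo one, and it put a figure on the gap between them.

The level is ωB97M-V/def2-TZVP//B3LYP-D3(BJ)/def2-SVP in the gas phase and the energies are given in electronic energy, unless something else is named; a barrier is counted from the separated molecules. The blind forecast that the exo path would have the lower barrier does not hold: the barrier in electronic energy above the separated molecules at ωB97M-V/def2-TZVP//B3LYP-D3(BJ)/def2-SVP in the gas phase on the endo path, 18.1 kcal/mol, is lower than that on the exo path, 19.7 kcal/mol. On the size of the gap, the blind forecast of 1.5 kcal/mol for the gap by which the exo path would lie below the other, both barriers taken in electronic energy above the separated molecules at ωB97M-V/def2-TZVP//B3LYP-D3(BJ)/def2-SVP in the gas phase, came out 3.1 kcal/mol too large.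

Setting the two paths against each other, the endo path is favoured over the exo path, of the paths computed. As a single figure, the barrier in electronic energy above the separated molecules at ωB97M-V/def2-TZVP//B3LYP-D3(BJ)/def2-SVP in the gas phase of the endo path lies 1.6 kcal/mol below that of the exo path.

The next thing to ask is where each transition state stands on its path. The transition state is central in both paths. The two new bonds need a measure of their own. Bond orders are Wiberg bond orders in the IAO basis, at B3LYP-D3(BJ)/def2-SVP. Comparing the paths bond by bond, the two paths are about the same in the mean share of their change in bond order that the two forming bonds have made, the share of its change in bond order that C2-C4 has made, the share of its change in bond order that C7-C5 has made and the synchronicity, all at the transition state.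

The geometries themselves offer one more look at the barriers: the barrier in electronic energy above the separated molecules at B3LYP-D3(BJ)/def2-SVP in the gas phase on the exo path, 14.9 kcal/mol, is higher than that on the endo path, 12.7 kcal/mol. The last question concerns the finished products, and here the reaction energy in electronic energy between the separate, relaxed molecules of the two sides at ωB97M-V/def2-TZVP//B3LYP-D3(BJ)/def2-SVP in the gas phase on the endo path, -14.0 kcal/mol, is higher than that on the exo path, -15.8 kcal/mol.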